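The starting molecule is a small open chain: a central carbon carries a methyl group, a hydroxyl group, a hydroxylamino group and a hydroxymethyl arm. In the step drawn as `C[C:6](O)([NH:9]O)[CH2:7][OH:1]>>C[C:6](O)([OH:1])[CH2:7][NH:9]O` the hydroxylamino nitrogen and the oxygen of the arm trade places across the carbon-carbon bond. C7-N9 and C6-O1 form, C7-O1 and C6-N9 break, and the four reacting atoms make a ring of four atoms at the transition state.

The Wiberg bond orders (IAO basis, at B3LYP-D3(BJ)/def2-SVP) of the bonds that change, each at the reactant end of the path, at the transition state and at the product end: C7-N9 0.01, 0.34, 1.01; C6-O1 0.03, 0.26, 0.96; C7-O1 0.99, 0.48, 0.04; C6-N9 0.99, 0.16, 0.03.

C6-N9 ties the hydroxylamino nitrogen to the central carbon, and C6-O1 is the new link from that carbon to the oxygen of the arm; among the bonds that form or break the one furthest along at the transition state is C6-N9, which breaks, at 86% of its change in bond order; the one least far along is C6-O1, which forms, at 24%.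

In e, and once more in the order reactant end of the path, transition state, product end, the labelled atoms bear these IAO charges, at B3LYP-D3(BJ)/def2-SVP: C7 -0.04, -0.07, -0.17; O1 -0.54, -0.65, -0.54; C6 0.31, 0.41, 0.41; N9 -0.25, -0.47, -0.24.

N9 is the nitrogen that keeps its own hydroxyl group and its hydrogen throughout, and O1 is the hydroxyl oxygen that starts on the methylene carbon. In the calculation, N9 is more negative at the transition state than at either end of the path: by 0.22 e than at the reactant end, by 0.23 e than at the product end; O1 is more negative at the transition state than at either end of the path: by 0.11 e than at the reactant end, by 0.11 e than at the product end.

C6 is the central carbon, flanked by the methyl group and by the hydroxyl group that stays where it is, and among the labelled atoms C6 has become more positive by 0.10 e on the way to the transition state, more than any other.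

Summed without regard to sign, the charge on the labelled atoms is larger at the transition state than at either end of the path.

The Wiberg orders of an atom's own changing bonds, summed at the reactant end of the path, then at the transition state, then at the product end: N9 (C7-N9 and C6-N9): 1.00, 0.50, 1.04, with its lowest value at the transition state; O1 (C6-O1 and C7-O1): 1.02, 0.74, 1.00, with its lowest value at the transition state; C6 (C6-O1 and C6-N9): 1.02, 0.42, 0.99, with its lowest value at the transition state.

Lowest at the transition state, by 0.10 or more against both ends, in 95, neither lowest nor highest by that much in 5, highest in 0: that is how the sum of the orders of an atom's changing bonds stands in every 100 labelled atoms, in the steps computed for this set as this one was, that have two or more such bonds and are more negative at the transition state than at either end of the path; N9 is among the 95 with the lowest sum at the transition state; O1 is among the 95 with the lowest sum at the transition state.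

For this swap of nitrogen and oxygen between C6 and C7 the calculation gives a barrier in electronic energy above the minimum at the reactant end of the path at ωB97M-V/def2-TZVP//B3LYP-D3(BJ)/def2-SVP in the gas phase that comes to 92.7 kcal/mol.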